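`c1cncc(C[C:9]#[CH:5])c1.C[S:6][OH:4]`

C9-H4 and C5-S6 have to be made and O4-H4 has to be broken in this reaction: `c1cncc(C[C:9]#[CH:5])c1.C[S:6][OH:4]>>C[S@@:6](/[CH:5]=[CH:9]/Cc1cccnc1)=[O:4]`. As drawn, from left to right, this step is a syn addition of a sulfenic acid to an alkyne over five centres, giving the vinyl sulfoxide. The left side holds two molecules. The first is a pyridine ring with a three-carbon alkyne chain on the ring carbon meta to the nitrogen. In that chain a methylene group is joined to C9, and C9 is triply bonded to C5, the terminal carbon, which carries one hydrogen. The second molecule is the sulfenic acid, in which S6 carries a methyl group and a singly bonded O4, and O4 carries H4. The right side holds one molecule, the vinyl sulfoxide. The former H4 is bonded to C9 and no longer to O4. S6 is bonded to C5 through the new C5-S6 bond, and the sulfur-oxygen bond is drawn double. C9-C5 is drawn as a double bond, with S6 and a hydrogen on C5, and H4 and the methylene group on C9. S6 and H4 are drawn on one side of that double bond, and the methylene group is drawn across from S6. S6 is drawn as a stereocentre with one configuration. A single level serves throughout, B3LYP-D3(BJ)/def2-SVP in the gas phase, for geometries and harmonic frequencies too; throughout this class two molecules become one; the two reaction energies told here are taken between the separate, relaxed molecules of the two sides, as the product side's energy less the reactant side's; free energies are for ideal gases at 298.15 K, each species at 1 atm. For this step the calculation gives a reaction energy of -26.8 kcal/mol in electronic energy and of -11.4 kcal/mol in free energy: its correction is +15.4 kcal/mol. +13.3 kcal/mol is the entropy term by itself: two freely moving molecules have become one, which trades translation and rotation for vibration; beside the entropy term stands +2.1 kcal/mol of zero-point energy and thermal enthalpy. Over all 22,021 computed steps in which two molecules become one, whatever their class, none larger than 28 non-hydrogen atoms, the middle one of the corrections is +18.1 kcal/mol; four in five stay between +16.1 kcal/mol and +19.7 kcal/mol; for a similar step of a class not counted here: add 18.1 kcal/mol to its electronic reaction energy; margin 2.0 kcal/mol. The margin is too narrow for some kinds of joining, though, whose correction is only about 15 kcal/mol. +15.2 kcal/mol is the median correction of 289 counted steps of this one class; four in five of them lie from +14.0 kcal/mol to +16.5 kcal/mol; the step told here stands inside that range. On a further step of the class the estimate of the reaction energy in free energy is its electronic reaction energy plus 15.2 kcal/mol, give or take 1.3 kcal/mol, as far as that range reaches from the median; the two margins come from how far the corrections scatter; the error of the level itself is in neither. For this step the count of molecules alone leads to -8.7 kcal/mol, the calculation to -11.4 kcal/mol: a gap of 2.7 kcal/mol, outside the count's margin of 2.0 kcal/mol. With the class known, -26.8 kcal/mol plus 15.2 kcal/mol comes to -11.6 kcal/mol, which leaves 0.2 kcal/mol to the computed -11.4 kcal/mol, inside the class's margin of 1.3 kcal/mol; the nearer estimate is the class's.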